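I start with what the forecaster could see. It had the drawn structures and the list of bonds that change. It had no number from the calculation, so every energy and every length was still open.

Here is the step: `C[C:6](CC#N)=[CH2:7].Fc1cc(F)cc([C:8](=[O:1])[O:4][OH:2])c1>>C[C@:6]1(CC#N)[CH2:7][O:2]1.Fc1cc(F)cc([C:8]([OH:1])=[O:4])c1`.

The step drawn here, read from left to right, is an epoxidation of an alkene by a peracid (the Prilezhaev reaction).

Partner A is `[CH2:7]=[C:6](C)CC#N`, which bears C6 and C7, and partner B is `[O:1]=[C:8]([O:4][OH:2])c1cc(F)cc(F)c1`, which bears O1, O2, O4, H2 and C8.

I read the structures before anything else. In partner A, C6 carries a methyl group and a cyanomethyl group, and C7 is a bare methylene end. The double bond joins C6 to C7. In partner B, C8 sits on a ring with two fluorine atoms and bears O1 and O4. O4 is bound to O2, and O2 carries H2.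

Now the changes. C7-O2 forms and C6-O2 forms, so a ring closes on O2. O2-O4 breaks. O2-H2 breaks and H2-O1 forms, so the proton moves across to O1. C7-C6 drops to a single bond. C8-O1 drops to a single bond, and O4-C8 rises to a double bond.

That is the map, and the forecaster's reasoning comes next. The forecaster reasoned that alkyl substitution should make the double bond readier to attack. It reasoned that the nearby cyano group would partly offset this. The forecaster judged the alkene to be of moderate reactivity. The forecaster reasoned that the two fluorines should make O2 more electrophilic and should help the departing fragment. The forecaster assumed a low intrinsic barrier for this oxygen transfer. From these points it inferred one figure for the barrier above the separated molecules.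

The forecaster pictured the O2-O4 bond as stretched but unbroken at the transition state. It pictured H2 as staying mostly on O2, with a shortened contact to O1. The forecaster concluded that the transition state would be early, since the new carbon-oxygen bonds should be long and the proton should have moved little.

I turn to the calculation now, and I fix the convention. Unless the sentence names something else, read every energy as electronic energy at ωB97M-V/def2-TZVP on geometries from B3LYP-D3(BJ)/def2-SVP in the gas phase and every barrier as measured from the separated molecules.

How high is the climb? On the geometries optimised at B3LYP-D3(BJ)/def2-SVP, the saddle point's and those of the minima on both sides, the barrier in electronic energy above the separated molecules in the gas phase comes to 11.1 kcal/mol at B3LYP-D3(BJ)/def2-SVP, 9.3 kcal/mol at B3LYP-D3(BJ)/6-31G(d), 23.8 kcal/mol at M06-2X/6-31G(d), 19.2 kcal/mol at ωB97X-D/6-311+G(d,p) and 22.1 kcal/mol at ωB97M-V/def2-TZVP.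

The blind forecast of 13.0 kcal/mol for the barrier in electronic energy above the separated molecules at ωB97M-V/def2-TZVP//B3LYP-D3(BJ)/def2-SVP in the gas phase turned out 9.1 kcal/mol too low.

Across the whole step the calculation has a reaction energy of -52.3 kcal/mol in electronic energy between the separate, relaxed molecules of the two sides at ωB97M-V/def2-TZVP//B3LYP-D3(BJ)/def2-SVP in the gas phase.

What does each partner pay at the top? The 1.7 kcal/mol of electronic energy to distort partner A, the 27.1 kcal/mol of electronic energy to distort partner B and the electronic interaction energy of -17.7 kcal/mol between them add up to the barrier of 11.1 kcal/mol in electronic energy above the separated molecules at B3LYP-D3(BJ)/def2-SVP in the gas phase.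

Which orbital pair lies closer? The gap from the HOMO of partner A to the LUMO of partner B at B3LYP-D3(BJ)/def2-SVP, 5.2 eV, is smaller than the gap from the HOMO of partner B to the LUMO of partner A at B3LYP-D3(BJ)/def2-SVP, 7.3 eV.

How many stages does the path have? The path runs in one stage.

I go to the saddle point and take the proton. The optimised structure has O2-H2 measuring 1.01 Å at the transition state and H2-O1 measuring 1.60 Å.

The forecast of 1.75 Å for H2-O1 turned out 0.15 Å too long.

The oxygen-oxygen link is my next stop. I read O2-O4 measuring 1.42 Å at the reactant end of the path, then O2-O4 measuring 1.83 Å at the transition state.

The forecast of 1.87 Å for O2-O4 turned out 0.04 Å too long, which counts as a hit.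

I check the two carbons on O2. C7-O2 at the transition state, 2.09 Å, and C6-O2, 2.08 Å, are about the same.

Lengths are done, and I move to bond orders. The bond orders are of Wiberg's kind, in the IAO basis and the charges are IAO charges, at B3LYP-D3(BJ)/def2-SVP.

Has charge moved between the partners by now? Partner A has given up 0.33 e of charge at the transition state, and partner B has taken up 0.33 e of charge at the transition state.

How far has each bond come? C7-O2 stands at 34% of its change in bond order at the transition state, and C6-O2 stands at 30% of its change in bond order.

For the link that breaks, O2-O4 stands at 46% of its change in bond order.

The proton's two bonds remain. H2-O1 stands at 16% of its change in bond order, and O2-H2 stands at 11% of its change in bond order.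

I put all of them on one scale. On average the several forming and breaking bonds stand at 27% of their change in bond order.

The blind forecast that the transition state would be early holds: the transition state is early.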